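`C[C:8]#[N+:1][S-:2].CCS(=O)(=O)[C:9]#[N:3]>>CCS(=O)(=O)[c:9]1[s:2][n:1][c:8](C)[n:3]1`

`[CH:8]#[N+:1][S-:2].CCS(=O)(=O)[C:9]#[N:3]>>CCS(=O)(=O)[c:9]1[s:2][n:1][cH:8][n:3]1`

One class holds both reactions shown: taken from left to right as drawn, either one is a 1,3-dipolar cycloaddition of a nitrile sulfide to a cyano group.

In the methyl member and the hydrogen member alike, the left-hand side holds two separate molecules. One carries an ethylsulfonyl group on C9, and C9 is triple-bonded to N3. The other is a nitrile sulfide: C8 is triple-bonded to N1, N1 is bonded to S2, and the formal charges are positive on N1 and negative on S2. The right-hand side of each reaction is one molecule with a five-membered ring and no formal charges on its ring atoms. The ring runs S2, N1, C8, N3, C9 and back to S2. In both reactions, C8-N3 forms and S2-C9 forms. C8-N1 and N3-C9, triple bonds on the left-hand side, stand as ring bonds on the right-hand side, where neither is triple. The drawing shows no bonded pair of atoms parted. The one group that is changed stands on C8: a methyl group in the methyl member, a hydrogen atom in the hydrogen member. C8 is itself an atom whose bonds change, and the group sits directly on it on both sides, on the right-hand side at the ring carbon between N1 and N3.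

The four numbers rest on the structures optimised in the gas phase; what is compared throughout is the electronic reaction energy at B3LYP-D3(BJ)/def2-SVP; both reaction energies are defined alike: the difference between the separate, relaxed molecules of the two sides, with the left-hand side subtracted; two reaction energies within 1.0 kcal/mol of each other are too close to call; otherwise the more negative one is named as the lower.

In the gas phase, -61.6 kcal/mol is computed as the reaction energy of the methyl member, -64.2 kcal/mol as that of the hydrogen member: the hydrogen member is lower in reaction energy by 2.6 kcal/mol.

The methyl member's reaction energy in a conductor-like polarizable continuum model of toluene amounts to -58.4 kcal/mol, the hydrogen member's to -61.9 kcal/mol; the two differ by 3.5 kcal/mol, with the hydrogen member the lower.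

Run the hydrogen member's reaction forwards and the methyl member's backwards, on paper: the energy of that exchange is the hydrogen member's reaction energy less the methyl member's.

Between the gas phase and the conductor-like model of toluene the shifts in reaction energy are +3.2 kcal/mol for the methyl member, +2.3 kcal/mol for the hydrogen member; with its sign, the difference is -2.6 kcal/mol before and -3.5 kcal/mol after the change, 0.9 kcal/mol apart.

Within the class (40 counted pairs from 30 reactions), the median sizes are 2.3 kcal/mol for the shift of a reaction energy and 0.7 kcal/mol for the change of a difference; in eight pairs out of ten the change stays at 1.6 kcal/mol or less; 32 pairs can be ranked in the gas phase, and in the conductor-like model of toluene the ranking is unchanged in 30, reversed in none and lost, as too close, in 2; this pair was itself counted for the class.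

Looking ahead to the next pair of this class, the difference in the gas phase is kept as the estimate in the conductor-like model of toluene, with 1.6 kcal/mol either way covering eight cases out of ten; of the 32 ranked pairs the ranking survives in 30; single reaction energies are shifted at least twice as much, 2.3 kcal/mol against 0.7 kcal/mol in the median; the counts compare one setting with the other and give no verdict on the continuum model.

For this pair the rule is off by 0.9 kcal/mol, a miss within the 1.6 kcal/mol that covers eight pairs in ten; and the hydrogen member keeps the lower reaction energy from the gas phase to the conductor-like model of toluene.

How often such an estimate holds was counted on some computed cases of the class; for further cases it may hold less often.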